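`Br[C:5]([CH:2]=[CH2:8])=[CH2:1].O=C1C=CC(=O)[CH:3]=[C:7]1Br`

Ring first: six atoms, C1, C5, C2, C8, C7 and C3, labelled in `Br[C:5]([CH:2]=[CH2:8])=[CH2:1].O=C1C=CC(=O)[CH:3]=[C:7]1Br>>O=C1C=CC(=O)[C@H:3]2[CH2:1][C:5](Br)=[CH:2][CH2:8][C@@:7]12Br`. As drawn, from left to right, this step is a Diels-Alder reaction. The diene `[CH2:8]=[CH:2][C:5](=[CH2:1])Br` brings C1, C5, C2 and C8, with a bromine on C5. The dienophile `O=C1C=CC(=O)[C:7](Br)=[CH:3]1` brings C7 and C3, with a bromine on C7, and both carbons belong to its own six-membered ring with two carbonyl groups. C8-C7 forms, C1-C3 forms, and with them the new ring closes. C2-C5 rises to a double bond. C8-C2 drops to a single bond, C5-C1 drops to a single bond, and C7-C3 drops to a single bond. In the product `O=C1C=CC(=O)[C@:7]2(Br)[CH2:8][CH:2]=[C:5](Br)[CH2:1][C@H:3]12`, C5 still bears its bromine, now on the new double bond, and C7 bears the other bromine at the junction of the two rings, next to C3. The transition state is exo: the rest of the dienophile's ring, the ring that holds C7 and C3, points away from C2 and C5, the diene's two inner carbons.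

How high does the saddle point stand above the two separated molecules? How much does that figure move from one level to another? And where does the step end?

Convention for these notes: what follows is electronic energy at ωB97M-V/def2-TZVP on geometries from B3LYP-D3(BJ)/def2-SVP in the gas phase wherever nothing else is named, with each barrier counted from the separated molecules. This saddle point comes with a barrier of 17.2 kcal/mol at ωB97M-V/def2-TZVP//B3LYP-D3(BJ)/def2-SVP in the gas phase, in electronic energy, above the separated molecules.

Now the same saddle point across the levels. On the geometries optimised at B3LYP-D3(BJ)/def2-SVP, the saddle point's and those of the minima on both sides, the barrier in electronic energy above the separated molecules in the gas phase comes to 10.6 kcal/mol at B3LYP-D3(BJ)/def2-SVP, 23.0 kcal/mol at B3LYP/6-31G(d), 10.1 kcal/mol at B3LYP-D3(BJ)/6-31G(d), 8.7 kcal/mol at PBE0-D3(BJ)/def2-SVP and 17.2 kcal/mol at ωB97M-V/def2-TZVP. Each of those numbers can be set against the one from the level that made the geometries. In the first comparison, from B3LYP-D3(BJ)/def2-SVP to B3LYP/6-31G(d)//B3LYP-D3(BJ)/def2-SVP the barrier, counted from the separated molecules, rises by 12.4 kcal/mol; both barriers are in electronic energy in the gas phase. In the second, from B3LYP-D3(BJ)/def2-SVP to B3LYP-D3(BJ)/6-31G(d)//B3LYP-D3(BJ)/def2-SVP the barrier, counted from the separated molecules, moves by 0.5 kcal/mol, which counts as about the same; both barriers are in electronic energy in the gas phase. In the third, from B3LYP-D3(BJ)/def2-SVP to PBE0-D3(BJ)/def2-SVP//B3LYP-D3(BJ)/def2-SVP the barrier, counted from the separated molecules, falls by 1.9 kcal/mol; both barriers are in electronic energy in the gas phase.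

Now the other end of the path. The step shows a reaction energy of -38.9 kcal/mol at B3LYP-D3(BJ)/def2-SVP in the gas phase, in electronic energy, between the minima at the two ends of the path. The same step shows a reaction energy of -42.8 kcal/mol at ωB97M-V/def2-TZVP//B3LYP-D3(BJ)/def2-SVP in the gas phase, in electronic energy, between the minima at the two ends of the path.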